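What strikes anyone who sees only the structures is a five-membered ring of four nitrogens and one carbon that gives up two of its ring bonds and falls into two molecules: `C[c:8]1[n:9][n:4][n:6](-c2ccc(-c3ccccn3)cc2)[n:3]1>>C[C:8]#[N+:3][N-:6]c1ccc(-c2ccccn2)cc1.[N:9]#[N:4]`. As drawn, from left to right, this step is a loss of dinitrogen from a 2,5-disubstituted tetrazole to a nitrile imine. Reading round the ring of `C[c:8]1[n:9][n:4][n:6](-c2ccc(-c3ccccn3)cc2)[n:3]1`, the atoms run C8, N9, N4, N6, N3 and back to C8. C8 bears the methyl group, and N6 bears a phenyl ring that carries a pyridine ring at its para position. The bonds C8-N9 and N6-N4 break. N9 and N4 leave as `N#N`, and C8, N3 and N6 remain as the open chain of `C[C:8]#[N+:3][N-:6]c1ccc(-c2ccccn2)cc1`, with the methyl group at one end and the aryl group at the other. In that chain N3 carries a formal positive charge and N6 a formal negative charge.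

The forecaster reasoned that the ring would have to give up its six-electron stabilisation before dinitrogen could form. It expected the two bonds to break in one event. The forecaster thought that the step would cost that stabilisation plus the partial breaking of two strong bonds. It reasoned that the incipient triple bond and the developing dipole would repay only part of that cost at the saddle point. The methyl group should matter little, and the remote pyridine ring should change little. The forecaster argued that the aryl group on N6 should lower the barrier a little by spreading the negative charge developing on that nitrogen. The forecaster pictured both bonds stretched beyond their lengths in the ring and still short of full cleavage. It reasoned that the carbon would push N9 away as it changed its bonding, and that N6-N4 would be the weaker of the two. It concluded that the transition state should be central because the ring would have to lose its stabilisation before dinitrogen could form.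

The height of the step is the natural thing to settle before the geometry. Energies are given in electronic energy at ωB97M-V/def2-TZVP//B3LYP-D3(BJ)/def2-SVP in the gas phase, unless something else is named, and a barrier is counted from the reactant at its lowest located minimum. Keeping the structures of the saddle point and of the minima on both sides as B3LYP-D3(BJ)/def2-SVP gave them, the barrier in electronic energy above the reactant at its lowest located minimum in the gas phase is 38.8 kcal/mol at B3LYP-D3(BJ)/def2-SVP, 45.0 kcal/mol at PBE0-D3(BJ)/def2-TZVP, 46.2 kcal/mol at ωB97X-D/6-311+G(d,p), 46.6 kcal/mol at ωB97X-D/def2-TZVP and 46.7 kcal/mol at ωB97M-V/def2-TZVP. The blind forecast of 40.0 kcal/mol for the barrier in electronic energy above the reactant at its lowest located minimum at ωB97M-V/def2-TZVP//B3LYP-D3(BJ)/def2-SVP in the gas phase was 6.7 kcal/mol too low. For the separated molecules on the right of the arrow, the calculation has a reaction energy in electronic energy between the separate, relaxed molecules of the two sides at ωB97M-V/def2-TZVP//B3LYP-D3(BJ)/def2-SVP in the gas phase that comes to 22.3 kcal/mol.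

Attention then moves to the two bonds that break. The reactant ring starts with C8-N9 measuring 1.36 Å at the reactant end of the path, next to N6-N4 measuring 1.33 Å. The optimised saddle point has C8-N9 measuring 1.78 Å at the transition state; the forecast of 2.00 Å for C8-N9 was 0.22 Å too long. The same structure has N6-N4 measuring 2.19 Å; the forecast of 1.85 Å for N6-N4 was 0.34 Å too short.

What remains is the electronic look of that structure. By bond order is meant the Wiberg bond order in the IAO basis, by charge the IAO charge, at B3LYP-D3(BJ)/def2-SVP. The two breaking bonds stand at a bond order of 0.54 for C8-N9 at the transition state and a bond order of 0.30 for N6-N4. Beside them, the structure has a bond order of 1.90 for C8-N3 and a bond order of 2.52 for N4-N9. The departing pair of atoms starts with a charge of -0.21 e on N9 at the reactant end of the path and arrives at a charge of -0.05 e on N9 at the transition state. The neighbouring atom of that pair shows a charge of -0.10 e on N4 at the reactant end of the path beside a charge of -0.04 e on N4 at the transition state.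

The saddle point has a single imaginary frequency of 440i cm-1. C8-N9 makes up 88% of the stretching of the two breaking bonds in the imaginary mode, and N6-N4 makes up 12% of the stretching of the two breaking bonds in the imaginary mode. How far the step has run along its path comes last. Along the path the bonds change in one stage, and along the path N6-N4 changes before C8-N9. C8-N9 has covered 60% of the way to its product bond order at the transition state, and N6-N4 has covered 76% of the way to its product bond order. The two breaking bonds have made 68% of their change in bond order on average. The blind forecast that the transition state would be central does not hold: the saddle point is late.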